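In `C1CC1[N+:7](=[CH2:1])[O-:3].C[C:6]#[C:9]c1ccc(Br)cc1>>C[C:6]1=[C:9](c2ccc(Br)cc2)[CH2:1][N:7](C2CC2)[O:3]1`, a cyclopropyl ring stands on N7, C1 is a methylene end that carries no further group, and O3 is the formally negative oxygen on that same nitrogen. On the other partner, C6 bears a methyl group and C9 a bromophenyl ring, and these two carbons share a triple bond. As drawn, from left to right, this step is a 1,3-dipolar cycloaddition of a nitrone to an alkyne. Two bonds form, C1-C9 and O3-C6. C1-N7 drops to a single bond, and C9-C6 drops to a double bond. The product as drawn holds a five-membered ring.

What might one make of this from the structures alone? The forecaster reasoned that the linear alkyne would have to bend and that this would cost energy. It argued that substituents on both alkyne carbons would add a further cost. The forecaster judged that neither the methyl nor the aryl group would give a large frontier-orbital acceleration. For the overall energy change, the forecaster reasoned that turning two pi bonds into two sigma bonds should be strongly exothermic. It thought that the triple bond would be a high-energy starting point. The forecaster argued that the weak nitrogen-oxygen single bond and the lost delocalization of the nitrone should cost something.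

For the numbers that follow, unless something else is named, an energy here is an electronic energy at ωB97M-V/def2-TZVP on geometries from B3LYP-D3(BJ)/def2-SVP in the gas phase and a barrier is counted from the complex of the two partners. For the climb itself, the calculation gives a 20.9 kcal/mol barrier in electronic energy above the complex of the two partners at ωB97M-V/def2-TZVP//B3LYP-D3(BJ)/def2-SVP in the gas phase. The blind forecast of 18.0 kcal/mol for the barrier in electronic energy above the complex of the two partners at ωB97M-V/def2-TZVP//B3LYP-D3(BJ)/def2-SVP in the gas phase came out 2.9 kcal/mol too low.

The same saddle point can be quoted in other kinds of energy. Next in line comes a 21.1 kcal/mol barrier in electronic energy with zero-point energy above the complex of the two partners at ωB97M-V/def2-TZVP//B3LYP-D3(BJ)/def2-SVP in the gas phase. The thermal correction then brings a 20.2 kcal/mol barrier in enthalpy above the complex of the two partners at ωB97M-V/def2-TZVP//B3LYP-D3(BJ)/def2-SVP in the gas phase. One step on stands a 22.8 kcal/mol barrier in free energy (harmonic, 1 atm) above the complex of the two partners at ωB97M-V/def2-TZVP//B3LYP-D3(BJ)/def2-SVP in the gas phase. Treating the low modes differently brings a 22.1 kcal/mol barrier in free energy (low modes after Grimme, 1 atm) above the complex of the two partners at ωB97M-V/def2-TZVP//B3LYP-D3(BJ)/def2-SVP in the gas phase. The standard state of a free energy for a dissolved species is the reference concentration at which that free energy is quoted, in place of the reference pressure used for a gas. On that footing the calculation has a 22.8 kcal/mol barrier in free energy (harmonic, 1 M) above the complex of the two partners at ωB97M-V/def2-TZVP//B3LYP-D3(BJ)/def2-SVP in the gas phase and a 22.1 kcal/mol barrier in free energy (low modes after Grimme, 1 M) above the complex of the two partners at ωB97M-V/def2-TZVP//B3LYP-D3(BJ)/def2-SVP in the gas phase.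

Turning to the level of theory, keeping the structures of the saddle point and of the minima on both sides as B3LYP-D3(BJ)/def2-SVP gave them, the barrier in electronic energy above the complex of the two partners in the gas phase is 19.1 kcal/mol at B3LYP-D3(BJ)/def2-SVP, 18.4 kcal/mol at B3LYP-D3(BJ)/6-31G(d), 19.9 kcal/mol at M06-2X/6-31G(d) and 20.9 kcal/mol at ωB97M-V/def2-TZVP. Taken singly, with B3LYP-D3(BJ)/def2-SVP as the reference, B3LYP-D3(BJ)/6-31G(d)//B3LYP-D3(BJ)/def2-SVP moves the barrier, counted from the complex of the two partners, by no more than 0.7 kcal/mol, in electronic energy in the gas phase: the two values count as about the same. Likewise, with B3LYP-D3(BJ)/def2-SVP as the reference, M06-2X/6-31G(d)//B3LYP-D3(BJ)/def2-SVP moves the barrier, counted from the complex of the two partners, by no more than 0.8 kcal/mol, in electronic energy in the gas phase: the two values count as about the same.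

The step closes on a reaction energy that comes to -37.5 kcal/mol in electronic energy between the minima at the two ends of the path at B3LYP-D3(BJ)/def2-SVP in the gas phase. It also shows a reaction energy that comes to -41.1 kcal/mol in electronic energy between the minima at the two ends of the path at ωB97M-V/def2-TZVP//B3LYP-D3(BJ)/def2-SVP in the gas phase. The blind forecast of -38.0 kcal/mol for the reaction energy in electronic energy between the minima at the two ends of the path at ωB97M-V/def2-TZVP//B3LYP-D3(BJ)/def2-SVP in the gas phase came out 3.1 kcal/mol too high.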